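`[H]/N=[C:2](\C)[CH2:4][NH:3][N:7](C)C`

Question: which bonds change in the step below, and where does its barrier stand among the steps of its class? As drawn, C2 in `[H]/N=[C:2](\C)[CH2:4][NH:3][N:7](C)C` carries a methyl group and a double bond to a nitrogen with one hydrogen on it, and its third neighbour is the methylene carbon C4. C4 is bonded to N3, which bears one hydrogen, and N3 is bonded to N7, which bears two methyl groups. The step as a whole is `[H]/N=[C:2](\C)[CH2:4][NH:3][N:7](C)C>>[NH:3]=[CH2:4].[H]/N=[C:2](\C)[N:7](C)C`. By its class are meant the steps of two public data sets, computed anew, that share its pattern of bonds formed, broken and changed in order between the same elements.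

The reactant is an open chain with the reacting atoms in the sequence C2, C4, N3, N7, and it is neutral, with no formal charge on any atom. C2 is the carbon of an imine, and N3 and N7 make up a hydrazine unit in which N7 has no hydrogen. One molecule gives two in this step. Two bonds break: C4-C2 and N7-N3. One bond is new: N7-C2 forms. C4-N3, a single bond in the reactant, rises to a double bond. At the saddle point the reacting atoms C2, C4, N3 and N7 form a ring of four atoms. The methyl group and the imine nitrogen on C2 stand on no list of changed bonds, and the same goes for the two methyl groups on N7: each is drawn on the same atom on both sides. One product, `[CH2:4]=[NH:3]`, is methanimine, with C4 and N3 now joined by a double bond. The other, `[H]/N=[C:2](\C)[N:7](C)C`, is an amidine, in which C2 now bears N7 in the place of C4.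

Electronic energies in the gas phase, barriers from the minimum at the reactant end of the path; both levels on geometries from B3LYP-D3(BJ)/def2-SVP. 73.3 kcal/mol at B3LYP/def2-SVP, 70.3 kcal/mol at B3LYP-D3(BJ)/def2-SVP: this step's barrier moves by -3.0 kcal/mol between the two. That move has a median of -0.7 kcal/mol in its class (48 steps computed alike) and runs from -1.4 kcal/mol to 0.0 kcal/mol in eight of ten: this step lies under the lower end of that span. A next step of this class computed alike: its barrier at B3LYP/def2-SVP plus the class's median, give or take 0.7 kcal/mol, is what to expect at B3LYP-D3(BJ)/def2-SVP: it held in eight of ten or more of these steps. For this step the sum is 72.6 kcal/mol and the barrier at B3LYP-D3(BJ)/def2-SVP 70.3 kcal/mol: 2.3 kcal/mol apart, outside the allowance; without the median added the miss is 3.0 kcal/mol; this step is one of the 48 steps counted.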